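Question: in `C[C:7](=O)[C@H:3](C#N)[CH3:6]>>N#C[CH:3]=[CH2:6].C[CH:7]=O`, C7-H6 forms, C6-H6 breaks and C3-C7 breaks; how far apart do two calculations on one set of geometries place the barrier of this step, how does it stand among its class, and what may be allowed for on a next step of that class?

What changes in this step is this: a carbon-hydrogen bond forms, a carbon-carbon bond breaks, a carbon-hydrogen bond breaks and a carbon-carbon single bond becomes a double bond; the class of this step holds steps that start from one molecule, taken from two public data sets and computed anew, that share one pattern of such changes with it. The class takes in which changing bonds share an atom and leaves out all else in a structure; in size the members go up to 10 non-hydrogen atoms.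

The reactant `C[C:7](=O)[C@H:3](C#N)[CH3:6]` is one open-chain molecule that carries an acetyl group and a cyano group on the same carbon, C3. C7 is the carbonyl carbon of the acetyl group: it holds the oxygen by a double bond, a methyl group and C3. C3 is a stereocentre and also holds one hydrogen and C6. C6 is a methyl carbon, with H6 as one of its three hydrogens. At the saddle point the reacting atoms C3, C6, H6 and C7 form a ring of four atoms. C6-C3 rises to a double bond, and C6 is left with two hydrogens. The products are acrylonitrile `N#C[CH:3]=[CH2:6]`, with C3 holding the cyano group and one hydrogen, and acetaldehyde `C[CH:7]=O`, with the former H6 on C7 where C3 stood.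

Gas phase, electronic energies, barriers from the minimum at the reactant end of the path; the geometries come from B3LYP-D3(BJ)/def2-SVP. This step's barrier reads 77.3 kcal/mol at B3LYP/def2-SVP and 76.7 kcal/mol at B3LYP-D3(BJ)/def2-SVP, a move by -0.6 kcal/mol. For that change the class's median is -0.2 kcal/mol over 309 steps computed alike; eight of ten lie between -0.6 kcal/mol and +0.3 kcal/mol; this step lies at the lower edge of that span. A small median move, -0.2 kcal/mol: the allowance is what to mind; what carries over to a next step computed alike is the barrier at B3LYP/def2-SVP plus the class's median, with an allowance of 0.5 kcal/mol, as an estimate of the barrier at B3LYP-D3(BJ)/def2-SVP: it held in eight of ten or more of these steps. With nothing added this step's barriers at B3LYP/def2-SVP and at B3LYP-D3(BJ)/def2-SVP lie 0.6 kcal/mol apart; adding the median gives 77.1 kcal/mol and leaves 0.4 kcal/mol: within the allowance. This step belongs to the 309 steps counted.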